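Start with the groups on the reacting atoms, as drawn: `C[S:7]C.C=CC[CH2:9][Br:1]>>C=CC[CH2:9][S+:7](C)C.[Br-:1]`. S7 carries two methyl groups. C9 is a methylene carbon bearing Br1, and a further methylene group stands between C9 and the carbon-carbon double bond. On the right, S7 carries three carbons and a positive formal charge, and Br1 stands alone as a negatively charged bromide. Which bonds change? S7-C9 forms and C9-Br1 breaks. The step drawn here, read from left to right, is a bimolecular alkylation of a sulfide by an alkyl halide to a sulfonium salt.

How hard should this be, judging from the structures alone? The forecaster reasoned that C9 would behave like an ordinary primary carbon bearing bromide. It expected no help from the double bond, which it thought too distant for conjugation. The forecaster thought the neutral sulfur moderately strong as an attacker and bromide good as a leaving group. A neutral attacker should meet a stiffer barrier than an anion would, because charge would have to be created. The forecaster concluded that the barrier would sit in the usual range for a neutral sulfide attacking a primary bromide in a polar medium.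

And the other end of the step? Two neutral molecules become a cation and an anion on the drawing. The forecaster expected the polar medium to solvate both ions strongly. It argued that the new carbon-sulfur bond would be weaker in covalent terms than the lost carbon-bromine bond, but that the solvation of the ions would outweigh this. It concluded that the products would end below the reactants.

Before any energy, fix the convention: barriers are counted from the separated molecules; unless something else is named they are given in electronic energy, in a conductor-like polarizable continuum model of acetonitrile, at ωB97M-V/def2-TZVP//B3LYP-D3(BJ)/ma-def2-SVP (with p functions on hydrogen); the geometries were optimised in that medium too. How high is the saddle point, then? The calculation finds a barrier in electronic energy above the separated molecules at ωB97M-V/def2-TZVP//B3LYP-D3(BJ)/ma-def2-SVP (with p functions on hydrogen) in a conductor-like polarizable continuum model of acetonitrile that comes to 18.0 kcal/mol. The blind forecast of 22.0 kcal/mol for the barrier in electronic energy above the separated molecules at ωB97M-V/def2-TZVP//B3LYP-D3(BJ)/ma-def2-SVP (with p functions on hydrogen) in a conductor-like polarizable continuum model of acetonitrile came out 4.0 kcal/mol too high.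

You can quote that same saddle point in other kinds of energy, so let us walk through them one at a time. Next along the ladder stands a barrier in electronic energy with zero-point energy above the separated molecules at ωB97M-V/def2-TZVP//B3LYP-D3(BJ)/ma-def2-SVP (with p functions on hydrogen) in a conductor-like polarizable continuum model of acetonitrile that comes to 18.2 kcal/mol. Enthalpy comes after that, with a barrier in enthalpy above the separated molecules at ωB97M-V/def2-TZVP//B3LYP-D3(BJ)/ma-def2-SVP (with p functions on hydrogen) in a conductor-like polarizable continuum model of acetonitrile that comes to 18.4 kcal/mol. Free energy enters with a barrier in free energy (harmonic, 1 atm) above the separated molecules at ωB97M-V/def2-TZVP//B3LYP-D3(BJ)/ma-def2-SVP (with p functions on hydrogen) in a conductor-like polarizable continuum model of acetonitrile that comes to 28.4 kcal/mol. What of the low modes? Here you meet a barrier in free energy (low modes after Grimme, 1 atm) above the separated molecules at ωB97M-V/def2-TZVP//B3LYP-D3(BJ)/ma-def2-SVP (with p functions on hydrogen) in a conductor-like polarizable continuum model of acetonitrile that comes to 29.6 kcal/mol.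

One more setting remains, the standard state. A standard state is the reference concentration or pressure at which each dissolved species is taken to stand when a free energy is quoted. Change that reference and you come to a barrier in free energy (harmonic, 1 M) above the separated molecules at ωB97M-V/def2-TZVP//B3LYP-D3(BJ)/ma-def2-SVP (with p functions on hydrogen) in a conductor-like polarizable continuum model of acetonitrile that comes to 26.5 kcal/mol. Treat the low modes as before and you arrive at a barrier in free energy (low modes after Grimme, 1 M) above the separated molecules at ωB97M-V/def2-TZVP//B3LYP-D3(BJ)/ma-def2-SVP (with p functions on hydrogen) in a conductor-like polarizable continuum model of acetonitrile that comes to 27.7 kcal/mol.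

Where does the count begin? So far every barrier has stood on the separated molecules. You can also start from the complex that the two partners form, and there you have a barrier in electronic energy above the complex of the two partners at ωB97M-V/def2-TZVP//B3LYP-D3(BJ)/ma-def2-SVP (with p functions on hydrogen) in a conductor-like polarizable continuum model of acetonitrile that comes to 20.1 kcal/mol. From that complex the calculation also offers a barrier in free energy (low modes after Grimme, 1 M) above the complex of the two partners at ωB97M-V/def2-TZVP//B3LYP-D3(BJ)/ma-def2-SVP (with p functions on hydrogen) in a conductor-like polarizable continuum model of acetonitrile that comes to 20.4 kcal/mol. Now look at the gap between the two zeros themselves. Counted from the complex of the two partners the barrier in electronic energy at B3LYP-D3(BJ)/ma-def2-SVP (with p functions on hydrogen) in a conductor-like polarizable continuum model of acetonitrile is 2.9 kcal/mol higher than counted from the separated molecules. The depth of the complex is no sharp number here: in a double-zeta basis close partners borrow each other's basis functions, and that lowers both the complex and the transition state by a few kcal/mol against the separated molecules.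

Where does the step lead? It ends with a reaction energy of -8.4 kcal/mol in electronic energy between the separate, relaxed molecules of the two sides at ωB97M-V/def2-TZVP//B3LYP-D3(BJ)/ma-def2-SVP (with p functions on hydrogen) in a conductor-like polarizable continuum model of acetonitrile. The blind forecast of -6.0 kcal/mol for the reaction energy in electronic energy between the separate, relaxed molecules of the two sides at ωB97M-V/def2-TZVP//B3LYP-D3(BJ)/ma-def2-SVP (with p functions on hydrogen) in a conductor-like polarizable continuum model of acetonitrile came out 2.4 kcal/mol too high. Along the path there is a reaction energy of -11.2 kcal/mol in electronic energy between the minima at the two ends of the path at ωB97M-V/def2-TZVP//B3LYP-D3(BJ)/ma-def2-SVP (with p functions on hydrogen) in a conductor-like polarizable continuum model of acetonitrile. Beside it stands a reaction energy of -11.2 kcal/mol in electronic energy between the minima at the two ends of the path at B3LYP-D3(BJ)/ma-def2-SVP (with p functions on hydrogen) in a conductor-like polarizable continuum model of acetonitrile.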